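Reading the drawing as a bench chemist, I look at which groups sit on the reacting atoms: `C1CC1/[CH:5]=[CH:6]/COC/[CH:3]=[CH:4]/[CH:7]=[CH2:9]>>C1CC1[C@H:5]1[CH2:9][CH:7]=[CH:4][C@H:3]2COC[C@@H:6]21`. The step drawn here, read from left to right, is an intramolecular Diels-Alder reaction. In the open chain `[CH2:9]=[CH:7]/[CH:4]=[CH:3]/COC/[CH:6]=[CH:5]/C1CC1`, C5 carries a cyclopropyl ring and a hydrogen, and it is double-bonded to C6. C6 carries a hydrogen and a methylene group, and that methylene leads through an ether oxygen to a second methylene group on C3. C3 also carries a hydrogen and is double-bonded to C4. C4 is joined by a single bond to C7, and C7 is double-bonded to C9, a bare methylene end. The diene is therefore the run C3, C4, C7, C9, with the ether tether on C3 and two hydrogens on C9, while the tether's other end sits on C6 of the separate double bond.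

Two bonds form: C3-C6 closes between the two carbons that carry the tether, and C5-C9 closes between the carbon with the cyclopropyl ring and the methylene end. C5-C6 drops to a single bond, C3-C4 drops to a single bond, and C7-C9 drops to a single bond, while C4-C7 rises to a double bond. The product `[CH:7]1=[CH:4][C@H:3]2COC[C@@H:6]2[C@@H:5](C2CC2)[CH2:9]1` has a new six-membered carbon ring, with its one double bond at C4-C7, fused along C3-C6 to a new five-membered ring that holds the oxygen. C5 now bears the cyclopropyl ring, C9 is a ring methylene, and C3, C5 and C6 are stereocentres with one hydrogen each.

Gas phase, electronic energies, barriers from the reactant at its lowest located minimum; the geometries come from B3LYP-D3(BJ)/def2-SVP. This step's barrier reads 32.6 kcal/mol at B3LYP/def2-SVP and 24.6 kcal/mol at B3LYP-D3(BJ)/def2-SVP, a move by -8.0 kcal/mol. Of its class 329 steps are computed alike: for them that move has a median of -7.3 kcal/mol, and eight of ten lie between -9.0 kcal/mol and -4.6 kcal/mol: this step lies inside that span. Add the class's median to a barrier at B3LYP/def2-SVP: in eight of ten or more of these steps the sum lay within 2.7 kcal/mol of the barrier at B3LYP-D3(BJ)/def2-SVP; on a next step of the class allow for as much. For this step the sum is 25.3 kcal/mol and the barrier at B3LYP-D3(BJ)/def2-SVP 24.6 kcal/mol: 0.7 kcal/mol apart, within the allowance.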